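A: Two bonds have to break in `FC(F)[C:4]1=[C:5](Cl)[C@@H:6]2CC[C@H:1]1[C:8]2=[O:3]>>[O+:3]#[C-:8].FC(F)[C:4]1=[CH:1]CC[CH:6]=[C:5]1Cl`: C6-C8 and C1-C8. C8 is the carbonyl carbon of a one-atom bridge between C1 and C6, the difluoromethyl group stands on C4 and the chlorine on C5. C8 leaves with O3 as carbon monoxide, `[C-]#[O+]`. What remains is `FC(F)[C:4]1=[CH:1]CC[CH:6]=[C:5]1Cl`: C6-C5 and C4-C1 each rise to a double bond, and C5-C4 drops to a single bond, while C8-O3 rises to a triple bond in the carbon monoxide. The step drawn here, read from left to right, is a cheletropic loss of carbon monoxide from a cyclic ketone to a diene.

B: One saddle point, then, but how many barriers? Which kind of energy stands behind the number, where is its zero, and which level produces it?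

A: Start with the convention. The level is ωB97M-V/def2-TZVP//B3LYP-D3(BJ)/def2-SVP in the gas phase and the energies are given in electronic energy, unless something else is named; a barrier is counted from the reactant at its lowest located minimum. The step carries a barrier in electronic energy above the reactant at its lowest located minimum at ωB97M-V/def2-TZVP//B3LYP-D3(BJ)/def2-SVP in the gas phase that comes to 38.1 kcal/mol.

B: And once zero-point energy comes in?

A: The step then shows a barrier in electronic energy with zero-point energy above the reactant at its lowest located minimum at ωB97M-V/def2-TZVP//B3LYP-D3(BJ)/def2-SVP in the gas phase that comes to 35.4 kcal/mol.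

B: What about enthalpy?

A: That brings a barrier in enthalpy above the reactant at its lowest located minimum at ωB97M-V/def2-TZVP//B3LYP-D3(BJ)/def2-SVP in the gas phase that comes to 35.9 kcal/mol.

B: Free energy next, with harmonic modes?

A: Here the calculation has a barrier in free energy (harmonic, 1 atm) above the reactant at its lowest located minimum at ωB97M-V/def2-TZVP//B3LYP-D3(BJ)/def2-SVP in the gas phase that comes to 34.7 kcal/mol.

B: And with the low modes treated after Grimme?

A: Then we have a barrier in free energy (low modes after Grimme, 1 atm) above the reactant at its lowest located minimum at ωB97M-V/def2-TZVP//B3LYP-D3(BJ)/def2-SVP in the gas phase that comes to 35.0 kcal/mol.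

B: What does a change of standard state mean here?

A: For dissolved species, the standard state is the reference concentration at which each free energy is counted, given as a molarity in place of a gas pressure. The first variant comes out as a barrier in free energy (harmonic, 1 M) above the reactant at its lowest located minimum at ωB97M-V/def2-TZVP//B3LYP-D3(BJ)/def2-SVP in the gas phase that comes to 34.7 kcal/mol. The second comes out as a barrier in free energy (low modes after Grimme, 1 M) above the reactant at its lowest located minimum at ωB97M-V/def2-TZVP//B3LYP-D3(BJ)/def2-SVP in the gas phase that comes to 35.0 kcal/mol.

B: Now hold the geometries and change the level. What does each one give?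

A: The barrier in electronic energy above the reactant at its lowest located minimum in the gas phase, always with the saddle point and the minima on both sides as optimised at B3LYP-D3(BJ)/def2-SVP, comes to 35.1 kcal/mol at B3LYP-D3(BJ)/def2-SVP, 33.7 kcal/mol at B3LYP-D3(BJ)/6-31G(d), 35.4 kcal/mol at M06-2X/def2-TZVP and 38.1 kcal/mol at ωB97M-V/def2-TZVP.

B: And each against the level of the geometries themselves?

A: In electronic energy in the gas phase, the change from B3LYP-D3(BJ)/def2-SVP to B3LYP-D3(BJ)/6-31G(d)//B3LYP-D3(BJ)/def2-SVP lowers the barrier, counted from the reactant at its lowest located minimum, by 1.3 kcal/mol. In electronic energy in the gas phase, the change from B3LYP-D3(BJ)/def2-SVP to M06-2X/def2-TZVP//B3LYP-D3(BJ)/def2-SVP moves the barrier, counted from the reactant at its lowest located minimum, by 0.3 kcal/mol, which counts as about the same.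

B: Where does the step lead?

A: The step ends with a reaction energy of 7.4 kcal/mol in electronic energy between the minima at the two ends of the path at B3LYP-D3(BJ)/def2-SVP in the gas phase. It has a reaction energy of 5.4 kcal/mol in electronic energy between the minima at the two ends of the path at ωB97M-V/def2-TZVP//B3LYP-D3(BJ)/def2-SVP in the gas phase.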